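A: Here is the structure. `c1n(ncn1)Cc1c(n(-c2c(Cl)cc(cc2)Cl)nc1C(=O)[NH:6][N:4]1[C@@H:7]([CH2:8][CH2:5][CH2:2][C@H:3]1[CH3:1])[CH3:9])-c1ccc(cc1)Cl`

B: Start at the dichlorophenyl ring on the pyrazole nitrogen, pass the chlorophenyl group on the next carbon and the triazolylmethyl group beside it, then follow the amide carbonyl out to N6.

A: N6 is bonded to N4, and N4 belongs to a saturated ring carrying methyl group C1 on C3 and methyl group C9 on C7. The moving part is that ring, C3-C2-C5-C8-C7-N4.

B: The step is a piperidine ring passing out of its chair.

A: What stands behind the numbers?

B: The origin of both geometries and energies is OrbMol v2, a neural network potential.

A: Which chair does the path leave?

B: The chair is the one in which C1 on C3 is equatorial, C9 on C7 is axial and N6 on N4 is axial. The path starts from this chair, which need not be the lower one.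

A: The forecaster saw only the drawing and took this chair as already burdened, with C9 sitting over the hydrogens on C3 and C5 and N6 pressing on those of C2 and C8. N6 could not easily swing outward, the forecaster reasoned, as it would then crowd both flanking methyl groups. Twisting looked like relief, letting C9 swing away from its neighbours and easing N6, with part of the gain paid back through eclipsing along C2-C5 and C5-C8 and through new contacts between N6 and the methyl groups. The ring nitrogen was thought to invert readily, and the amide and heteroaryl framework were taken to follow along. The forecaster therefore committed to a twist-boat only modestly above the start and a barrier somewhat below that of the parent ring.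

B: From the chair the ring passes to a twist-boat. The ring's puckering amplitude moves from 0.54 Å through 0.52 Å in the transition structure to 0.74 Å.

A: What happens at N4?

B: The total of the bond angles around N4 reads 335° in the transition structure, against about 335° in the chair and about 335° in the twist-boat.

A: And the energies?

B: Numbers mean gas-phase electronic energy, measured from the starting minimum, save where noted. The path crosses a barrier of 10.0 kcal/mol in electronic energy. One starting conformer stands behind the barrier. The step also carries a barrier of 9.9 kcal/mol in free energy at 298 K, low modes after Grimme.

A: How did the forecast do on that climb?

B: The guess for the barrier in electronic energy, 8.5 kcal/mol, lay 1.5 kcal/mol too low.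

A: And at the end of the path?

B: Counted from the start, the final form is 3.7 kcal/mol higher in electronic energy. The free energy of the step at 298 K comes to 3.3 kcal/mol. From there the path carries a barrier of 6.3 kcal/mol in electronic energy for the way back. For the end minus the start in electronic energy the forecast came to 2.5 kcal/mol, 1.2 kcal/mol too low.

A: What did the model learn from?

B: The potential approximates ωB97M-V with def2-TZVPD.

A: What remains outside this path?

B: Other ways out of this chair, and the other chair, were not computed.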